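`CC(C)(C)C[C:8]#[CH:7].C[BH:6]C`

The alkyne partner ends in a terminal triple bond: C7 carries one hydrogen, and C8 carries a methylene group that leads on to a tert-butyl group. In the other partner, boron, B6, bears two methyl groups and one hydrogen, H6. The reaction as drawn is `CC(C)(C)C[C:8]#[CH:7].C[BH:6]C>>CC(C)(C)C/[CH:8]=[CH:7]/[B:6](C)C`. As drawn, from left to right, this step is a hydroboration of an alkyne by a free monomeric borane, boron and hydrogen adding to one side over four centres. Comparing the two sides, C7-B6 forms, C8-H6 forms and B6-H6 breaks. C7-C8 is a triple bond on the left and a double bond on the right. Boron ends up on C7, the carbon that bore the lone hydrogen, and H6 ends up on C8, the carbon that bears the methylene group. In the product as drawn, the boron group and the chain stand on opposite sides of the double bond.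

The saddle point of this step and the minima on both sides were optimised at B3LYP-D3(BJ)/def2-SVP in the gas phase. The two other levels, B3LYP/6-31G(d) and M06-2X/6-31G(d), are single points on those structures. How high does the saddle point stand over the separated molecules at each level? How far apart are the numbers from one level to another? What does the count look like from the complex of the two partners? And how much energy separates the two sides of the reaction?

Here the level is B3LYP-D3(BJ)/def2-SVP in the gas phase, energies are told in electronic energy and a barrier is measured from the separated molecules, save where something else is named. The first single point to take up is B3LYP/6-31G(d). In electronic energy in the gas phase, the change from B3LYP-D3(BJ)/def2-SVP to B3LYP/6-31G(d)//B3LYP-D3(BJ)/def2-SVP raises the barrier, counted from the separated molecules, by 6.1 kcal/mol. The second is M06-2X/6-31G(d). In electronic energy in the gas phase, the change from B3LYP-D3(BJ)/def2-SVP to M06-2X/6-31G(d)//B3LYP-D3(BJ)/def2-SVP moves the barrier, counted from the separated molecules, by 0.5 kcal/mol: the two values count as about the same.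

With the shifts stated, the barriers themselves come next, in the same order behind the geometry's own level. Level after level on the same structures (the saddle point and the minima on both sides, from B3LYP-D3(BJ)/def2-SVP), the barrier in electronic energy above the separated molecules in the gas phase reads 0.6 kcal/mol at B3LYP-D3(BJ)/def2-SVP, 6.7 kcal/mol at B3LYP/6-31G(d) and 0.1 kcal/mol at M06-2X/6-31G(d). The calculation arrives at a barrier that comes to 5.8 kcal/mol in electronic energy above the complex of the two partners at B3LYP-D3(BJ)/def2-SVP in the gas phase. Beside it stands a barrier that comes to 6.0 kcal/mol in electronic energy above the complex of the two partners at M06-2X/6-31G(d)//B3LYP-D3(BJ)/def2-SVP in the gas phase. Counted from the complex of the two partners the barrier in electronic energy at B3LYP-D3(BJ)/def2-SVP in the gas phase is 5.2 kcal/mol higher than counted from the separated molecules. One caution: in a basis of this size each partner borrows the other's basis functions once the two are close, which lowers the complex and the transition state by a few kcal/mol against the separated molecules (basis-set superposition).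

Now the reaction energies, from the two reactants to the product. For the step as a whole, the optimised structures yield a reaction energy that comes to -52.9 kcal/mol in electronic energy between the separate, relaxed molecules of the two sides at B3LYP-D3(BJ)/def2-SVP in the gas phase. The first single point has a reaction energy that comes to -48.0 kcal/mol in electronic energy between the separate, relaxed molecules of the two sides at B3LYP/6-31G(d)//B3LYP-D3(BJ)/def2-SVP in the gas phase, and the second has a reaction energy that comes to -50.6 kcal/mol in electronic energy between the separate, relaxed molecules of the two sides at M06-2X/6-31G(d)//B3LYP-D3(BJ)/def2-SVP in the gas phase.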